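In `CO[B:4](OC)[CH2:8][C:7](C(C)C)=[O:2]>>CO[B:4](OC)[O:2][C:7](C(C)C)=[CH2:8]`, which bonds have to be made and which have to be broken, and what is each molecule on its own side of the arrow?

The step drawn here, read from left to right, is a 1,3-shift of boron from carbon to oxygen in an alpha-boryl ketone.

Let us take the bonds one at a time. B4-O2 is the new bond on the product side, and B4-C8 is gone from that side. Now look at the molecule on the left, the ketone. Boron B4 has three partners there: two methoxy groups and the methylene carbon C8. C8 carries two hydrogens besides B4 and is joined to the carbonyl carbon C7. C7 holds O2 through a double bond, and its third partner is an isopropyl group. Now turn to the molecule on the right, a borate ester of an enol. All three partners of B4 are oxygens here: the two methoxy oxygens and O2. O2 links B4 to C7. C7-O2 drops to a single bond, and C8-C7 rises to a double bond. C8 is now a methylene end, with two hydrogens and no bond to boron. The two molecules are isomers, each with the same atoms in a new arrangement.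

All energies are electronic energies in the gas phase; each reaction energy is taken between the reactant and the product, each at its lowest located minimum; one set of geometries, optimised at B3LYP-D3(BJ)/def2-SVP, serves both levels. At M06-2X/def2-TZVP this step's reaction energy is -13.5 kcal/mol; at ωB97M-V/def2-TZVP it is -9.9 kcal/mol, a shift of +3.6 kcal/mol. In this class, with 68 steps counted, the shift has its median at +2.8 kcal/mol; +2.5 kcal/mol to +3.6 kcal/mol holds eight of ten; this step is among those counted and lies at the upper end of that span. On a further step of the class, the estimate of the reaction energy at ωB97M-V/def2-TZVP is the value at M06-2X/def2-TZVP plus 2.8 kcal/mol, with a margin of 0.8 kcal/mol (how far that span reaches from its median); such a margin covers the move from one level to the other and says nothing of the error left at the second. Applied to this step, the rule turns -13.5 kcal/mol into -10.7 kcal/mol (plus 2.8 kcal/mol); the value computed at ωB97M-V/def2-TZVP is -9.9 kcal/mol, 0.8 kcal/mol away, inside the margin.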